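`[N-:6]=[N+:4]=[O:5].C1CC1[CH:7]=[CH2:3]>>C1CC1[C@@H:7]1[O:5][N:4]=[N:6][CH2:3]1`

`[N-:6]=[N+:4]=[O:5].C[Si](C)(C)O[CH:7]=[CH2:3]>>C[Si](C)(C)O[C@@H:7]1[O:5][N:4]=[N:6][CH2:3]1`

Read from left to right, both reactions drawn here are of one class: each is a 1,3-dipolar cycloaddition of nitrous oxide to an alkene.

One group is all that changes between the two structures. It stands on C7, one of the two alkene carbons, which carries a single hydrogen; the other alkene carbon, C3, is an unsubstituted methylene end. In the cyclopropyl member the group is a ring of three carbon atoms, joined to C7 through one ring carbon. In the trimethylsiloxy member it is an oxygen atom bonded to C7 and to a silicon atom bearing three methyl groups; this oxygen is a different atom from O5. The other partner in both members is nitrous oxide, an open chain of three atoms with N4 in the centre between N6 and O5, drawn with a negative charge on N6 and a positive charge on N4. Two new bonds form: O5-C7 and N6-C3. C7, the atom bearing the changed group, is therefore one end of a new bond, and C3, the end of the other new bond, is its neighbour. C7-C3 drops to a single bond, and O5-N4 drops to a single bond. Each product is a ring of five atoms, O5, N4, N6, C3 and C7, drawn with no formal charges, in which N4 and N6 are joined by a double bond, and the changed group stands on C7 outside the ring.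

Gaps of 1.0 kcal/mol or less are left uncalled; both kinds of energy rest on the geometries computed at B3LYP-D3(BJ)/def2-SVP, and the harmonic frequencies are computed there too; either member's barrier starts from the separated molecules; the level B3LYP-D3(BJ)/def2-SVP and the gas phase hold for every barrier here; a zero-point-corrected energy holds the electronic energy and the zero-point energy of the harmonic vibrations. In electronic energy the calculation gives 22.4 kcal/mol for the cyclopropyl member and 20.0 kcal/mol for the trimethylsiloxy member; the trimethylsiloxy member's is the lower by 2.4 kcal/mol. The cyclopropyl member comes to a barrier of 23.4 kcal/mol in the zero-point-corrected energy, the trimethylsiloxy member to one of 21.2 kcal/mol; between the two lies a gap of 2.2 kcal/mol, the trimethylsiloxy member being the lower. The change from electronic energy to the zero-point-corrected energy moves the cyclopropyl member's barrier by +1.0 kcal/mol and the trimethylsiloxy member's by +1.2 kcal/mol; the trimethylsiloxy member's barrier less the cyclopropyl member's makes a gap of -2.4 kcal/mol before the change and of -2.2 kcal/mol after, a move of 0.2 kcal/mol. For the 107 pairs counted in this class, which 124 reactions make up, 1.0 kcal/mol is the median size of a barrier's move and 0.1 kcal/mol that of a gap's; eight of ten gaps move by 0.2 kcal/mol or less; among the 56 pairs with a called gap in electronic energy the order is the same in the zero-point-corrected energy for 54, the other way round for none and too close to call for 2; this pair is among those counted. When a further pair of the class is taken up, take the gap in electronic energy as the estimate of the gap in the zero-point-corrected energy, usually to within 0.2 kcal/mol; a single barrier is another matter: its median move, 1.0 kcal/mol, is at least twice the gap's, 0.1 kcal/mol; what is counted is how the change of the kind of energy carries through a pair, not the error of the harmonic treatment. This pair's own move of the gap, 0.2 kcal/mol, lies within the 0.2 kcal/mol of eight in ten; the pair's order holds: the trimethylsiloxy member has the lower barrier in electronic energy and in the zero-point-corrected energy.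

How often such an estimate holds was counted on some computed cases of the class; for further cases it may hold less often.

With the geometries unchanged, a better level, ωB97M-V/def2-TZVP, gives electronic barriers of 27.8 kcal/mol for the cyclopropyl member and 27.0 kcal/mol for the trimethylsiloxy member. By those values the two barriers are too close to rank. With zero-point energy, by the same corrections as above, they become 28.8 kcal/mol for the cyclopropyl member and 28.2 kcal/mol for the trimethylsiloxy member, so there the two barriers are too close to rank.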